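`[CH:5]#[N+:2][S-:3].c1coc([C:1]#[N:9])n1>>c1coc(-[c:1]2[s:3][n:2][cH:5][n:9]2)n1`

`FC(F)(F)[C:5]#[N+:2][S-:3].c1coc([C:1]#[N:9])n1>>FC(F)(F)[c:5]1[n:2][s:3][c:1](-c2ncco2)[n:9]1`

The two reactions shown share their class: either one, taken from left to right as drawn, is a 1,3-dipolar cycloaddition of a nitrile sulfide to a cyano group.

The same molecule stands on the left-hand side of the hydrogen member and of the trifluoromethyl member: a five-membered ring with one oxygen and one nitrogen, which carries the cyano group N9-C1 through C1. Beside it stands a nitrile sulfide, the chain C5, N2, S3, drawn with a positive formal charge on N2 and a negative one on S3. The right-hand side of each reaction holds one molecule and no formal charges. Its new five-membered ring holds C1, S3, N2, C5 and N9 in that order, and it bears the ring of the left-hand side on C1. Two bonds form, in both reactions alike: C5-N9 and S3-C1. No link between labelled atoms is gone. C5-N2 and N9-C1 are triple bonds as drawn on the left-hand side and ring bonds on the right-hand side. The one group that is changed stands on C5: the hydrogen member has a hydrogen atom there, the trifluoromethyl member a trifluoromethyl group. C5 is an atom whose bonds change, and the group sits on it on each side, in the nitrile sulfide and in the new ring, where C5 lies between N2 and N9.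

A reaction energy is, for both members, the difference between the separate, relaxed molecules of the two sides, left-hand side subtracted from right-hand side; the reaction energies compared come from the single level B3LYP-D3(BJ)/def2-SVP, for the gas phase; lower means more negative or less positive, and a lower member is named only where the two differ by more than 1.0 kcal/mol; reactants and products keep the structures optimised at B3LYP-D3(BJ)/def2-SVP, where their harmonic frequencies are computed as well; each free energy is that of ideal gases at 1 atm and 298.15 K; where two molecules become one, the free motion of two is traded for vibration in one, and the entropy so lost puts the reaction energy in free energy above the electronic one.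

The hydrogen member has a reaction energy of -60.5 kcal/mol in electronic energy, the trifluoromethyl member one of -64.7 kcal/mol, so that the trifluoromethyl member lies 4.2 kcal/mol lower.

In free energy, -43.9 kcal/mol is computed as the reaction energy of the hydrogen member, -47.4 kcal/mol as that of the trifluoromethyl member; the trifluoromethyl member's reaction energy is the lower of the two, by 3.5 kcal/mol.

On paper, the trifluoromethyl member's reaction forwards and the hydrogen member's backwards add up to an exchange, whose energy is the trifluoromethyl member's reaction energy less the hydrogen member's.

From electronic energy to free energy, +16.6 kcal/mol is the shift of the hydrogen member's reaction energy and +17.3 kcal/mol that of the trifluoromethyl member's; the difference was -4.2 kcal/mol and becomes -3.5 kcal/mol: a change of 0.7 kcal/mol.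

For this class the count runs over 40 pairs, which draw on 30 reactions: by size, reaction energies shift by 16.8 kcal/mol in the median and differences change by 0.5 kcal/mol; eight in ten differences change by no more than 0.7 kcal/mol; for the 32 pairs that can be ranked in electronic energy, the ranking in free energy is the same in 29, reversed in none and too close to call in 3; this pair is part of that count.

On a further pair from this class, carry the difference in electronic energy over unchanged; eight times out of ten the difference in free energy lies within 0.7 kcal/mol of that; the ranking is kept in 29 of 32 ranked pairs; single reaction energies are shifted at least twice as much, 16.8 kcal/mol against 0.5 kcal/mol in the median; whether the harmonic treatment is right in itself, these counts do not say.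

Held against that rule, this pair's difference changes by 0.7 kcal/mol, within the rule's 0.7 kcal/mol; the ranking is the same both times: the trifluoromethyl member lies lower in electronic energy and in free energy.

How often such an estimate holds was counted on some computed cases of the class; for further cases it may hold less often.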